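The bonds to make and break come straight from the drawing: in `Clc1cccc(-c2ccccc2[C:3]2=[CH:6][C:5](=[O:9])[C:2](=[O:8])[O:1]2)c1>>Clc1cccc(-c2ccccc2[C:3]([CH:6]=[C:5]=[O:9])=[O:1])c1.[C-:2]#[O+:8]`, O1-C2 and C2-C5 break, and no pair of atoms gets a bond it lacked on the left. The step drawn here, read from left to right, is a loss of carbon monoxide from a furan-2,3-dione to an alpha-oxoketene. The left side is one molecule, built on a five-membered ring of O1, C2, C5, C6 and C3. C2 and C5 are neighbours in that ring, and each carries a carbonyl oxygen: O8 on C2, O9 on C5. C6 carries one hydrogen and is drawn with a double bond to C3. C3 bears a phenyl ring, and that ring has a second aryl ring on the carbon next to the attachment point; the second ring carries a chlorine meta to the link between the two. The right side is two molecules. One is carbon monoxide, holding C2 and O8, drawn with a formal negative charge on C2 and a formal positive charge on O8. C2-O8 rises to a triple bond. The other molecule is an open chain that holds all the remaining ring atoms. At O1, O1-C3 rises to a double bond, a ketone carbonyl on the aryl ring. C6-C3 drops to a single bond. At C5, C5-C6 rises to a double bond. C5 now stands in a cumulated run of two double bonds, one to C6 and one to O9, the ketene end of the product. The class is one in which one molecule becomes two; the level is B3LYP-D3(BJ)/def2-SVP in the gas phase, for geometries and harmonic frequencies too; the two reaction energies told here are taken between the separate, relaxed molecules of the two sides, as the product side's energy less the reactant side's. For this step the calculation gives a reaction energy of 21.8 kcal/mol in electronic energy and of 17.3 kcal/mol with zero-point energy: its correction is -4.5 kcal/mol. Every vibration keeps some energy even at absolute zero, its zero-point energy; one molecule ends as two, so some vibrations have turned into free motion, and the product side holds less zero-point energy. Taking every class together, over 8,144 computed steps in which one molecule becomes two, none larger than 24 non-hydrogen atoms, the correction has a median of -3.8 kcal/mol, and four in five lie between -5.0 kcal/mol and -2.4 kcal/mol; so a step of no known class is estimated by its electronic reaction energy less 3.8 kcal/mol, with 1.4 kcal/mol as the margin. In this class by itself 350 steps are counted: a median correction of -4.3 kcal/mol, with four in five from -4.5 kcal/mol to -3.9 kcal/mol; this step lies at the lower end of that range. The finer rule puts the reaction energy with zero-point energy of a further step of the class at its electronic reaction energy less 4.3 kcal/mol, margin 0.4 kcal/mol, as far as that range reaches from the median; a margin here is on the correction alone, not on the reaction energy's own accuracy. On this step, by the count of molecules alone, 21.8 kcal/mol less 3.8 kcal/mol gives 18.0 kcal/mol, 0.7 kcal/mol from the computed 17.3 kcal/mol: inside the count's margin of 1.4 kcal/mol. Worked with the class's median, 21.8 kcal/mol less 4.3 kcal/mol comes to 17.5 kcal/mol, 0.2 kcal/mol from the computed 17.3 kcal/mol, inside the class's margin of 0.4 kcal/mol; the nearer estimate is the class's. On the same geometries the more reliable ωB97M-V/def2-TZVP gives this step an electronic reaction energy of +13.6 kcal/mol.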